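Methyl, amino and hydroxyl groups sit on the reacting atoms of this step: `C/[C:4](N)=[N:5]\[C:6](C)=[CH:2]\O>>C[C:4]1(N)[N:5]=[C:6](C)[CH:2]1O`. The steps of one class all share one pattern of changing bonds between the same elements; in this step a carbon-carbon bond forms, a carbon-nitrogen single bond becomes a double bond, a carbon-carbon double bond becomes a single bond and a carbon-nitrogen double bond becomes a single bond; the members are steps that start from one molecule, taken from a public data set and computed anew. Membership goes by the changing bonds and by which of them share an atom, not by what else the molecule bears; the largest member has 10 non-hydrogen atoms.

Where does each group stand in the open-chain reactant? The chain runs C4, N5, C6, C2, with a double bond between C4 and N5 and another between C6 and C2, and N5 and C6 are joined by a single bond. C4 bears a methyl group and an amino group. C6 bears another methyl group. C2 bears the hydroxyl group and one hydrogen, and N5 bears nothing beyond its two chain neighbours.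

Which bonds change? The two ends of the chain join, and C4-C2 forms. C6-C2 drops to a single bond. C6-N5 rises to a double bond. C4-N5 drops to a single bond.

What is new in the product, `C[C:6]1=[N:5][C:4](C)(N)[CH:2]1O`? It holds a ring of four atoms, closed by the new C4-C2 bond. C4 now bears its methyl group, its amino group and two ring bonds, and C2 bears its hydroxyl group, its hydrogen and two ring bonds.

The geometries come from B3LYP-D3(BJ)/def2-SVP; the barriers, electronic energies in the gas phase, count from the minimum at the reactant end of the path. 34.6 kcal/mol at B3LYP/def2-SVP, 34.5 kcal/mol at B3LYP-D3(BJ)/def2-SVP: this step's barrier moves by -0.1 kcal/mol between the two. In its class, 289 steps computed alike, the same change comes to -0.3 kcal/mol in the median and to between -0.8 kcal/mol and +0.1 kcal/mol in eight of ten: this step lies inside that span. In the median the class hardly moves, by -0.3 kcal/mol: what matters is the allowance; for a next step of this class computed alike, add the class's median to its barrier at B3LYP/def2-SVP and allow 0.5 kcal/mol either way for the barrier at B3LYP-D3(BJ)/def2-SVP: it held in eight of ten or more of these steps. This step's own barriers, 34.6 kcal/mol at B3LYP/def2-SVP and 34.5 kcal/mol at B3LYP-D3(BJ)/def2-SVP, differ by 0.1 kcal/mol; adding the median gives 34.3 kcal/mol and leaves 0.2 kcal/mol: within the allowance; for this one step adding the median widens the miss. This step is itself among the 289 steps counted.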